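`C[C:5]#[N+:2][C-:3](F)[CH:1]=[CH2:4]>>C[C:5]1=[N:2][C:3](F)=[CH:1][CH2:4]1`

`CO[C-:3]([CH:1]=[CH2:4])[N+:2]#[C:5]C>>CO[C:3]1=[CH:1][CH2:4][C:5](C)=[N:2]1`

The pair shown is made of two reactions of a single class: from left to right as drawn, a 1,5-electrocyclisation of a C-vinyl nitrile ylide each time.

Both the fluoro member and the methoxy member start from the same open-chain skeleton and end in the same kind of ring. On the left-hand side, C5 carries a methyl group and is triple-bonded to N2, N2 is bonded to C3, and C3 carries a vinyl group made up of C1 and C4. N2 bears a formal plus charge and C3 a formal minus charge. The right-hand side is a neutral five-membered ring. Its atoms run C5, N2, C3, C1, C4. The new bond is C5-C4, which closes the ring, and no pair of atoms loses its bond altogether. C3-C1 rises to a double bond, C1-C4 drops to a single bond, and the carbon-nitrogen triple bond is a double bond on the right. The one group changed is on C3, on both sides: a fluorine atom in the fluoro member, a methoxy group in the methoxy member. That puts it on an atom whose bonds change. C3 is neither end of the new bond: C1 lies between it and C4, and N2 between it and C5.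

The four numbers rest on the structures optimised at B3LYP-D3(BJ)/def2-SVP; only the level changes; the reaction energies stay electronic and in the gas phase; two reaction energies within 1.0 kcal/mol of each other are too close to call; otherwise the more negative one is named as the lower; right-hand side less left-hand side, taken between the reactant and the product, each at its lowest located minimum: that is either member's reaction energy.

Taken at B3LYP/def2-SVP, the reaction energy is -43.5 kcal/mol in the fluoro member's case and -44.9 kcal/mol in the methoxy member's; the difference comes to 1.4 kcal/mol, and the lower value belongs to the methoxy member.

For the reaction energy at B3LYP-D3(BJ)/def2-SVP the calculation returns -45.0 kcal/mol for the fluoro member and -45.8 kcal/mol for the methoxy member; with a difference of 0.8 kcal/mol no lower member is named.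

The difference, the methoxy member's reaction energy less the fluoro member's, is what a formal exchange would cost or give: the methoxy member's reaction forwards together with the fluoro member's backwards.

From B3LYP/def2-SVP to B3LYP-D3(BJ)/def2-SVP, -1.5 kcal/mol is the shift of the fluoro member's reaction energy and -0.9 kcal/mol that of the methoxy member's; that takes the difference from -1.4 kcal/mol to -0.8 kcal/mol: a change of 0.6 kcal/mol.

For 112 pairs from 98 reactions of the class, by size, reaction energies shift by 0.9 kcal/mol in the median and differences change by 0.5 kcal/mol; eight in ten differences change by no more than 1.0 kcal/mol; for the 85 pairs that can be ranked at B3LYP/def2-SVP, the ranking at B3LYP-D3(BJ)/def2-SVP is the same in 77, reversed in none and too close to call in 8; this pair was itself counted.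

If the pair is a new one of this class, the difference at B3LYP-D3(BJ)/def2-SVP can be put equal to the one at B3LYP/def2-SVP, a rule that is off by 1.0 kcal/mol or less eight times out of ten; in 77 of the 85 ranked pairs the lower member stays the same; one reaction energy alone shifts by 0.9 kcal/mol in the median, more than the 0.5 kcal/mol of a difference but short of double; whether either level is right in itself, these counts do not say.

Carried over unchanged, this pair's difference would be off by 0.6 kcal/mol, within the 1.0 kcal/mol allowed; at B3LYP/def2-SVP the lower reaction energy belongs to the methoxy member; at B3LYP-D3(BJ)/def2-SVP the call is too close.

How often such an estimate holds was counted on some computed cases of the class; for further cases it may hold less often.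

With the geometries unchanged, a better level, ωB97M-V/def2-TZVP, gives reaction energies of -53.9 kcal/mol for the fluoro member and -54.4 kcal/mol for the methoxy member.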